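`CC1(C(F)F)CC[C:6](=[O+:9][O-:3])CC1`

Notes on a small ring closure, for later. The skeleton is a six-membered ring of carbons: four methylene groups, one carbon with two substituents, and, across the ring from that carbon, one carbon that carries the oxygens. The substituted carbon holds a methyl group and a difluoromethyl group, and the difluoromethyl carbon has two fluorines and one hydrogen. C6 is the ring carbon with the oxygens, and a methylene group sits next to it on either side. Between C6 and the substituted carbon stand two methylene groups on each route round the ring. C6 has a double bond to O9, O9 has a single bond to O3, and O3 is bonded to nothing else. The formal plus charge stands on O9 and the formal minus charge on O3.

The reaction as drawn: `CC1(C(F)F)CC[C:6](=[O+:9][O-:3])CC1>>CC1(C(F)F)CC[C:6]2(CC1)[O:9][O:3]2`.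

The step drawn here, read from left to right, is a closure of a carbonyl oxide to a dioxirane.

The charges are IAO charges and the bond orders are of Wiberg's kind, in the IAO basis.

Now compare the two sides of the drawing. C6-O3 forms. C6-O9 drops to a single bond. The bond between the two oxygens is drawn single on both sides. The product holds a three-membered ring of one carbon and two oxygens, and that ring shares one atom with the six-membered ring. C6 ends up with four single bonds: two to its ring neighbours, one to O9 and one to O3. Both formal charges are gone on the right-hand side. The methyl and difluoromethyl groups are drawn alike on both sides.

What follows is electronic energy at B3LYP-D3(BJ)/def2-SVP in the gas phase, with each barrier counted from the minimum at the reactant end of the path, wherever nothing else is named.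

Three atoms are the ones to follow from here on: C6, O9 and O3. Where does the transition state lie? The transition state comes at 2% of the stretch of the path in which the bonds change. How high is the barrier? The calculation gives a barrier that comes to 21.6 kcal/mol above the minimum at the reactant end of the path, in electronic energy at B3LYP-D3(BJ)/def2-SVP in the gas phase. Beside it stands a barrier that comes to 19.0 kcal/mol above the minimum at the reactant end of the path, in electronic energy at ωB97M-V/def2-TZVP//B3LYP-D3(BJ)/def2-SVP in the gas phase. How far has the bond change come at the transition state? Judged by how far the bond change has come at the transition state, 6% (under 40% early, over 60% late), the transition state is early; the per cent of the stretch says where it lies on the way, which is another measure.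

Now along the path. For C6-O3, 26% into the stretch of the path in which the bonds change, the electronic energy at B3LYP-D3(BJ)/def2-SVP in the gas phase stands at 18.8 kcal/mol above the minimum at the reactant end of the path; C6-O3 is 1.90 Å long (bond order 0.51). At what point of the stretch is C6-O3 halfway through its change? C6-O3 has made half of its change by 40% of the stretch of the path in which the bonds change. Back at C6 and O3, 73% into the stretch of the path in which the bonds change, the electronic energy at B3LYP-D3(BJ)/def2-SVP in the gas phase stands at 0.2 kcal/mol below the minimum at the reactant end of the path; C6-O3 is 1.61 Å long (bond order 0.79).

At 73% of that stretch the path is not yet at its end: the energy there lies 20.6 kcal/mol above the minimum at the product end of the path. The calculation finds a reaction energy that comes to -20.8 kcal/mol between the minima at the two ends of the path, in electronic energy at B3LYP-D3(BJ)/def2-SVP in the gas phase.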